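The ring in which the bonds change has five atoms, and they are all in this drawing: `Brc1ccc(/[CH:7]=[S+:5]/[O-:6])cc1.FC(F)(F)[C:9]#[CH:1]>>FC(F)(F)[C:9]1=[CH:1][C@@H:7](c2ccc(Br)cc2)[S:5][O:6]1`. The step drawn here, read from left to right, is a 1,3-dipolar cycloaddition of a sulfine (a thiocarbonyl oxide) to an alkyne. C7 carries the bromophenyl ring and C9 carries the trifluoromethyl group. The new bonds are C7-C1 and O6-C9, which link C7, S5, O6, C9 and C1 into one ring. C7-S5 drops to a single bond, and C1-C9, drawn triple on the left, is drawn double on the right.

How high is the climb to the saddle point? Which kind of energy should a chemist quote, and from which starting point? The ground rules come before any number: the level is ωB97M-V/def2-TZVP//B3LYP-D3(BJ)/def2-SVP in the gas phase and the energies are given in electronic energy, unless something else is named; a barrier is counted from the separated molecules. For this step the calculation arrives at a barrier in electronic energy above the separated molecules at ωB97M-V/def2-TZVP//B3LYP-D3(BJ)/def2-SVP in the gas phase that comes to 17.1 kcal/mol.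

Now take the kinds of energy in turn. Adding the vibrational ground state leaves the step with a barrier in electronic energy with zero-point energy above the separated molecules at ωB97M-V/def2-TZVP//B3LYP-D3(BJ)/def2-SVP in the gas phase that comes to 17.9 kcal/mol. The enthalpy version is a barrier in enthalpy above the separated molecules at ωB97M-V/def2-TZVP//B3LYP-D3(BJ)/def2-SVP in the gas phase that comes to 17.5 kcal/mol. The free energy of activation is the difference in Gibbs free energy between the saddle point and the starting point. In the harmonic treatment the step has a barrier in free energy (harmonic, 1 atm) above the separated molecules at ωB97M-V/def2-TZVP//B3LYP-D3(BJ)/def2-SVP in the gas phase that comes to 30.4 kcal/mol. Treating the low modes differently brings us to a barrier in free energy (low modes after Grimme, 1 atm) above the separated molecules at ωB97M-V/def2-TZVP//B3LYP-D3(BJ)/def2-SVP in the gas phase that comes to 31.4 kcal/mol. Switching the standard state of that same treatment gives a barrier in free energy (low modes after Grimme, 1 M) above the separated molecules at ωB97M-V/def2-TZVP//B3LYP-D3(BJ)/def2-SVP in the gas phase that comes to 29.5 kcal/mol. The harmonic treatment on that standard state stands at a barrier in free energy (harmonic, 1 M) above the separated molecules at ωB97M-V/def2-TZVP//B3LYP-D3(BJ)/def2-SVP in the gas phase that comes to 28.5 kcal/mol.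

From where is the barrier counted? A second starting point gives a barrier in electronic energy above the complex of the two partners at ωB97M-V/def2-TZVP//B3LYP-D3(BJ)/def2-SVP in the gas phase that comes to 19.7 kcal/mol. The free energy version from that complex is a barrier in free energy (low modes after Grimme, 1 M) above the complex of the two partners at ωB97M-V/def2-TZVP//B3LYP-D3(BJ)/def2-SVP in the gas phase that comes to 22.0 kcal/mol. The distance between the two zeros has a figure of its own. Counted from the complex of the two partners the barrier in electronic energy at B3LYP-D3(BJ)/def2-SVP in the gas phase is 4.7 kcal/mol higher than counted from the separated molecules. Keep basis-set superposition in mind: with a double-zeta basis, partners that sit close use each other's basis functions, so the complex and the saddle point both come out a few kcal/mol too low relative to the separated molecules.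

Where does the step lead? The ring closure has a reaction energy of -61.0 kcal/mol in electronic energy between the minima at the two ends of the path at B3LYP-D3(BJ)/def2-SVP in the gas phase. The path shows a reaction energy of -53.6 kcal/mol in electronic energy between the minima at the two ends of the path at ωB97M-V/def2-TZVP//B3LYP-D3(BJ)/def2-SVP in the gas phase.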